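When I get a drawing like this, I look at what hangs on the carbons that take part: `N#C[C:5]1=[C:1](C#N)[C@:4]2(C(F)(F)F)[CH:2]=[CH:8][C@H:6]1[CH2:3][CH2:11]2>>N#C[c:5]1[c:1](C#N)[c:4](C(F)(F)F)[cH:2][cH:8][cH:6]1.[CH2:3]=[CH2:11]`. The step drawn here, read from left to right, is a retro-Diels-Alder loss of an alkene from a bicyclooctadiene to an arene.

The starting material is a bicyclic compound with two bridgehead carbons, C4 and C6. As drawn, these two carbons are different. C4 carries a trifluoromethyl group and has no hydrogen. C6 carries a single hydrogen. Three bridges of two carbons each run between them, and I go through them one at a time.

The first bridge is the C1=C5 double bond. C1 is joined to C4 and C5 is joined to C6, and each of these two alkene carbons carries a cyano group. That puts a cyano-bearing carbon next to each bridgehead, and on the C4 side the cyano group on C1 stands one carbon away from the trifluoromethyl group.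

The second bridge is the C2=C8 double bond. C2 is joined to C4 and C8 is joined to C6, and each of these carbons carries one hydrogen and nothing else.

The third bridge is the saturated one, made of C11 and C3. Both are plain methylene carbons with two hydrogens each. C11 is attached to C4 and C3 is attached to C6.

Now the bookkeeping. Two bonds break: C4-C11 and C6-C3. C3-C11 rises to a double bond, and that bridge leaves as ethene, `C=C`. The other six carbons, C4, C1, C5, C6, C8 and C2, stay joined in one ring. In the starting material, C4-C1, C4-C2, C5-C6 and C6-C8 are drawn single, while C1-C5 and C8-C2 are drawn double.

The other product is the arene `N#C[c:5]1[cH:6][cH:8][cH:2][c:4](C(F)(F)F)[c:1]1C#N`, which has a single six-membered ring. On it, the cyano groups on C5 and C1 and the trifluoromethyl group on C4 occupy three neighbouring ring carbons in a row. C2, C8 and C6 make up the other three, and each bears a hydrogen. C4 and C6 are drawn as stereocentres in the starting material, and the arene has none.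

Counted from the minimum at the reactant end of the path, the energies are electronic, at B3LYP-D3(BJ)/def2-SVP in the gas phase; how far a bond has come is measured by the share made of its change in Wiberg bond order from end to end of the path. The step has a barrier of 31.2 kcal/mol and a reaction energy of +1.0 kcal/mol. The saddle point in numbers: C4-C11 2.14 Å (bond order 0.43) and C6-C3 2.11 Å (bond order 0.45). 53%: so far, on the mean, the two breaking bonds have come at the saddle point; over 125 steps of the class, computed alike, the median is 51%, and the middle eight tenths run from 49% to 53%: this step lies at the upper edge of that span, within a point of its end. These steps split at their median reaction energy, -4.9 kcal/mol: the more downhill half has its saddle points at a median of 50%, the other half at 52%: in this class the bonds have come less far at the saddle points of the more downhill steps; this step is of the less downhill half. The 167 classes computed alike, cut in three by their median reaction energies: in the most downhill third (-107.9 kcal/mol to -35.0 kcal/mol) the classes' saddle points lie at a median of 26%, in the middle third at 39%, in the third at the uphill end (-7.8 kcal/mol to +38.4 kcal/mol) at 51%; this step's class, at -4.9 kcal/mol, is of the last third; for related steps textbooks know this direction, the more downhill the earlier the saddle point, as the Hammond postulate. Within 2 points of the median of this step's class: there lie eight of ten or more of its steps, and so much a next step of the class has to allow for; less far the more downhill that next step is.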